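At the reactant end of the path, before any bond has started to change, the molecule is `COC(=O)[C:7]1=[CH:8][CH:3]=[CH:1][C@@H:9]1[SiH3:4]`, and the path closes at `COC(=O)[C:7]1=[CH:9][C@@H:1]([SiH3:4])[CH:3]=[CH:8]1`. The step drawn here, read from left to right, is a [1,5]-sigmatropic shift of a silyl group around a cyclopentadiene ring.

Read as a review would read any such pair of drawings, the two structures are isomers, and each is a five-membered carbon ring with two ring double bonds. Going round the reactant, the ring atoms run C7, C8, C3, C1, C9 and back to C7. The double bonds lie between C7 and C8 and between C3 and C1. C9 is the saturated ring atom: it carries the silyl group, through Si4, and one hydrogen. C8, C3 and C1 each carry one hydrogen, and C7 carries the methyl ester group.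

The product has the same ring sequence, and no ring atom leaves the ring. Its double bonds lie between C7 and C9 and between C3 and C8, and its saturated ring atom is C1, which now carries the silyl group beside its hydrogen. C1 and C9 are ring neighbours, so the silyl group passes from one ring atom to the adjacent one. Si4-C1 forms and Si4-C9 breaks, in the same step. Around the rest of the ring, four bonds change their order. C9-C7 rises to a double bond, and C3-C8 rises to a double bond. C1-C3 drops to a single bond, and C8-C7 drops to a single bond. The two drawings give the ends of these six changes and say nothing of their course between those ends.

At the reacting atoms themselves, Si4 keeps its three hydrogens at both ends of the path, and C9 and C1 each keep their one hydrogen. The substituent beyond these stands next door: C7 is bonded directly to C9, the atom that gives up silicon, and it is reached from C1, the atom that takes up silicon, through C9 on one side of the ring and through C3 and C8 on the other. The ester group, joined through its carbonyl carbon, stays on C7 at both ends of the path.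

At B3LYP-D3(BJ)/def2-SVP in the gas phase: electronic energies, counted from the minimum at the reactant end of the path; a bond's progress is the share made of its change in Wiberg bond order between the path's two ends. This step's barrier is 14.6 kcal/mol and its reaction energy +2.5 kcal/mol. The saddle point in numbers: Si4-C1 2.16 Å (bond order 0.43) and Si4-C9 2.17 Å (bond order 0.41). There the two forming and breaking bonds have come 51% of their way on the mean; in its class, 152 steps computed alike, the median is 51% and eight of ten lie between 49% and 54%: this step lies inside that span. Cut in two at their median reaction energy, +1.4 kcal/mol, these steps part so: the half with the lower reaction energies has its saddle points at a median of 50%, the other half at 52%: in this class the bonds have come less far at the saddle points of the steps with the lower reaction energies; this step is of the half with the higher reaction energies. From class to class: of the 87 classes computed alike, the third whose median reaction energies are the most downhill (-107.9 kcal/mol to -31.5 kcal/mol) has its classes' saddle points at a median of 27%, the middle third 39%, the third at the uphill end (-9.5 kcal/mol to +39.7 kcal/mol) 51%; this step's class, at +1.4 kcal/mol, is of the last third; for related steps textbooks know this direction, the more downhill the earlier the saddle point, as the Hammond postulate. Within 3 points of the median of this step's class: there lie eight of ten or more of its steps, and so much a next step of the class has to allow for; less far the lower that next step's reaction energy.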